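How far along its path does the saddle point of this ester's step lie, and where does that stand among steps of its kind?

The bonds that have to be made and broken carry their atom labels in the drawn reaction: `CCC[CH2:2][CH2:6][O:4][CH:5]=[O:9]>>CCC[CH:2]=[CH2:6].[O:4]=[CH:5][OH:9]`.

As drawn, from left to right, this step is an ester pyrolysis (syn elimination of an acid from a carboxylic or carbonic ester).

H2-O9 is the one bond that forms. Two bonds break: H2-C2 and C6-O4. Three further bonds keep their atoms and change their order: C2-C6 rises to a double bond, O4-C5 rises to a double bond, and C5-O9 drops to a single bond.

Now take the molecules in turn. The reactant, `CCC[CH2:2][CH2:6][O:4][CH:5]=[O:9]`, is pentyl formate: a five-carbon chain joined through O4 to the formyl carbon C5. One molecule gives two. The five-carbon part leaves as the alkene `[CH2:6]=[CH:2]CCC`, with its double bond at the chain end, between C2 and C6. The formyl part, with O4, O9 and H2, leaves as formic acid, `O=CO`.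

Next, look at what sits on the reacting atoms. C6 is the methylene carbon that carries O4; it bears two hydrogens and is joined to C2. C2 is the neighbouring carbon of the chain: it bears H2, a second hydrogen and a propyl chain. That propyl chain is the one alkyl group on the two carbons of the new alkene, and C6 carries none. C5 bears one hydrogen and both oxygens.

C5 stays bonded to O4 and O9 on both sides of the arrow; what differs is which of the two oxygens holds the double bond. O4 starts as the bridge between C6 and C5 and finishes as the carbonyl oxygen of the acid. O9 starts as the carbonyl oxygen of the ester and finishes as the hydroxyl oxygen, holding the hydrogen that came from C2.

Now follow the reacting atoms around: C2, H2, O9, C5, O4, C6 and back to C2. At the saddle point they form a ring of six atoms.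

At B3LYP-D3(BJ)/def2-SVP in the gas phase: electronic energies, counted from the minimum at the reactant end of the path; a bond's progress is the share made of its change in Wiberg bond order between the path's two ends.

49.2 kcal/mol up to the saddle point, +11.4 kcal/mol from end to end of the path.

The saddle point has H2-O9 at 1.33 Å (bond order 0.34), H2-C2 at 1.31 Å (bond order 0.47) and C6-O4 at 2.03 Å (bond order 0.35).

The 208 steps of its class, computed alike, have a median of 53% for how far the three forming and breaking bonds have come at the saddle point, and eight of ten lie between 50% and 55%; here it is 52% on the mean: this step lies inside that span.

Halved at the median of their reaction energies, +8.8 kcal/mol, these steps show a median of 52% at the saddle points of the less uphill half and of 53% in the other half: within a point of each other: in this class the two halves do not part; this step is of the more uphill half.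

Three classes, computed alike and ordered by their median reaction energies, each with that median and, behind it, the median of how far the bonds have come at its saddle points: a 1,3-dipolar cycloaddition of an azomethine imine to an alkene, 126 steps: -37.4 kcal/mol, 31%; a six-electron ring closure of a dienylketene to a cyclohexa-2,4-dienone, 118 steps: -28.6 kcal/mol, 27%; this step's class, 208 steps: +8.8 kcal/mol, 53%.

Within 3 points of the median of this step's class: there lie eight of ten or more of its steps, and so much a next step of the class has to allow for.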